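`C[C@@H:8]([CH:1]=O)[CH2:5]N`

Four atoms make up the ring in which the bonds change at the saddle point: C1, C8, C5 and H5. In the reactant `C[C@@H:8]([CH:1]=O)[CH2:5]N`, C8 carries a methyl group, the aldehyde carbon C1 and the methylene carbon C5, which in turn bears the amino group and H5. The whole step is `C[C@@H:8]([CH:1]=O)[CH2:5]N>>C/[CH:8]=[CH:5]/N.O=[CH2:1]`. As drawn, C8-C1 breaks and C5-H5 breaks, while C1-H5 forms. C8-C5 rises to a double bond. The hydrogen thus passes from C5 across to the departing aldehyde carbon, and two molecules leave: `C/C=C/N` and `C=O`.

The saddle point and the minima on both sides of it were optimised at B3LYP-D3(BJ)/def2-SVP in the gas phase; every other level discussed below is a single point on those structures. Two questions are open for this case. How high is the barrier of this step? And how does the number differ between the levels applied to these structures?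

A convention is needed before any energy is quoted: what follows is electronic energy at B3LYP-D3(BJ)/def2-SVP in the gas phase wherever nothing else is named, with each barrier counted from the minimum at the reactant end of the path.

The shifts come before the absolute values. The level nearest in name to the geometry's own differs from it only by the dispersion term, and at B3LYP-D3(BJ)/def2-SVP, in electronic energy, the D3(BJ) dispersion term moves the barrier, counted from the minimum at the reactant end of the path, by 0.0 kcal/mol, which counts as about the same. The next level differs from the geometry's own in both parts of its name, and here in electronic energy in the gas phase, the change from B3LYP-D3(BJ)/def2-SVP to M06-2X/def2-TZVP//B3LYP-D3(BJ)/def2-SVP raises the barrier, counted from the minimum at the reactant end of the path, by 4.5 kcal/mol. For the remaining level, in electronic energy in the gas phase, the change from B3LYP-D3(BJ)/def2-SVP to ωB97M-V/def2-TZVP//B3LYP-D3(BJ)/def2-SVP raises the barrier, counted from the minimum at the reactant end of the path, by 4.7 kcal/mol.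

The barriers themselves can now be set out in one statement: with the saddle point and the minima on both sides kept as optimised at B3LYP-D3(BJ)/def2-SVP, the barrier in electronic energy above the minimum at the reactant end of the path in the gas phase comes to 58.1 kcal/mol at B3LYP-D3(BJ)/def2-SVP, 58.2 kcal/mol at B3LYP/def2-SVP, 62.6 kcal/mol at M06-2X/def2-TZVP and 62.9 kcal/mol at ωB97M-V/def2-TZVP.

What of the energy difference between the two ends of the path? For the geometry's own level the calculation finds a reaction energy in electronic energy between the minima at the two ends of the path at B3LYP-D3(BJ)/def2-SVP in the gas phase that comes to 21.7 kcal/mol. Leaving out the dispersion term yields a reaction energy in electronic energy between the minima at the two ends of the path at B3LYP/def2-SVP//B3LYP-D3(BJ)/def2-SVP in the gas phase that comes to 21.2 kcal/mol. The third level in the series has a reaction energy in electronic energy between the minima at the two ends of the path at M06-2X/def2-TZVP//B3LYP-D3(BJ)/def2-SVP in the gas phase that comes to 23.0 kcal/mol. The series closes with a reaction energy in electronic energy between the minima at the two ends of the path at ωB97M-V/def2-TZVP//B3LYP-D3(BJ)/def2-SVP in the gas phase that comes to 24.0 kcal/mol.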